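Notes for later, the step as drawn: `C[NH:8]O.O=[C:4](O)[CH3:3]>>C[N:8](O)[C:4](=O)O.[CH4:3]`. N8 bears a methyl group, a hydroxyl group and H8; in the partner, C4 is the carboxyl carbon, bearing a doubly bonded oxygen, a hydroxyl group and the methyl carbon C3. A class here gathers steps in which the same bonds change; in this step a carbon-hydrogen bond forms, a carbon-nitrogen bond forms, a carbon-carbon bond breaks and a hydrogen-nitrogen bond breaks; its fellow members are steps that start from two molecules, from a public data set, recomputed here. Membership goes by the changing bonds and by which of them share an atom, not by what else the molecules bear; the largest member has 10 non-hydrogen atoms. The two molecules are methylhydroxylamine, `C[NH:8]O`, and acetic acid, `[CH3:3][C:4](=O)O`, and no formal charge stands on either of them. Two bonds break: N8-H8 breaks in the hydroxylamine, and C3-C4 breaks in the acid, cutting the methyl carbon off the carboxyl carbon. Two bonds form, and each new bond joins an atom of one molecule to an atom of the other: H8-C3 forms between the hydrogen of the nitrogen and the methyl carbon, and N8-C4 forms between the nitrogen and the carboxyl carbon. At the saddle point N8, H8, C3 and C4 form a ring of four atoms. One product is methane, `[CH4:3]`, where C3 now bears the former H8 as its fourth hydrogen. The other is a carbamic acid, `C[N:8](O)[C:4](=O)O`, whose new bond puts C4 on N8 in the place that H8 held. Barriers from the separated molecules, in electronic energy, in the gas phase, on geometries optimised at B3LYP-D3(BJ)/def2-SVP. The barrier of this step: 70.1 kcal/mol at B3LYP/def2-SVP; 64.4 kcal/mol at B3LYP-D3(BJ)/def2-SVP; the move, -5.7 kcal/mol. That move has a median of -6.2 kcal/mol in its class (90 steps computed alike) and runs from -7.7 kcal/mol to -4.5 kcal/mol in eight of ten: this step lies inside that span. The barrier at B3LYP-D3(BJ)/def2-SVP of a next step computed alike is estimated by its barrier at B3LYP/def2-SVP with the class's median added, give or take 1.7 kcal/mol: it held in eight of ten or more of these steps. With nothing added this step's barrier at B3LYP/def2-SVP lies 5.7 kcal/mol from the one at B3LYP-D3(BJ)/def2-SVP; the class's median brings it to 63.9 kcal/mol, which is 0.5 kcal/mol off: within the allowance. This step belongs to the 90 steps counted.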